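`C[Si](C)(C)O[C:9]([CH:7]=[CH2:4])=[CH2:1].[CH2:8]=[S:3]>>C[Si](C)(C)O[C:9]1=[CH:7][CH2:4][S:3][CH2:8][CH2:1]1`

`C[C:9]([CH:7]=[CH2:4])=[CH2:1].[CH2:8]=[S:3]>>C[C:9]1=[CH:7][CH2:4][S:3][CH2:8][CH2:1]1`

As drawn, from left to right, either reaction is a hetero-Diels-Alder reaction of a diene with a thiocarbonyl compound.

What stays the same in both reactions is the partner and the carbon frame of the diene. The partner is thioformaldehyde, with C8 double-bonded to S3. The diene is a chain of four carbons, C1, C9, C7 and C4, drawn with one double bond at each end: C1-C9 and C7-C4. Two bonds form in the one step as drawn: C1-C8 joins one diene end to the carbon of the partner, and C4-S3 joins the other diene end to its sulfur. As drawn, no bond breaks. C1-C9 drops to a single bond, C7-C4 drops to a single bond, C8-S3 drops to a single bond, and C9-C7 rises to a double bond.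

The one change is the group on C9, an inner carbon of the diene. The trimethylsiloxy member carries a trimethylsiloxy group there, bound through its oxygen, and the methyl member carries a methyl group. C9 takes part in neither new bond. It stands next to C1, where C1-C8 forms.

Each product is a six-membered ring of five carbons and one sulfur. In it, S3 links C4 and C8, C1 links C8 and C9, and the group stays on C9, at the ring double bond to C7.

Electronic energy and the gas phase apply to every barrier here; no lower barrier is named where the two lie within 1.0 kcal/mol; for either member a barrier is the height above the separated molecules; the energies at both levels rest on the geometries optimised at B3LYP-D3(BJ)/def2-SVP.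

At M06-2X/def2-TZVP the calculation gives 5.4 kcal/mol for the trimethylsiloxy member and 6.2 kcal/mol for the methyl member: 0.8 kcal/mol apart, and so too close to call.

At ωB97M-V/def2-TZVP, the trimethylsiloxy member has a barrier of 6.0 kcal/mol and the methyl member one of 7.1 kcal/mol; the trimethylsiloxy member's is the lower by 1.1 kcal/mol.

The barriers move by +0.6 kcal/mol for the trimethylsiloxy member and by +0.9 kcal/mol for the methyl member between M06-2X/def2-TZVP and ωB97M-V/def2-TZVP; the gap between the two, counted as the methyl member's barrier less the trimethylsiloxy member's, changes from +0.8 kcal/mol to +1.1 kcal/mol, by 0.3 kcal/mol.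

Among 99 counted pairs that 135 reactions of the class form, barriers move by 0.7 kcal/mol in the median, gaps by 0.2 kcal/mol, each taken without its sign; in eight of ten pairs the gap moves by 0.3 kcal/mol at most; 68 of the pairs have a gap that is called at M06-2X/def2-TZVP: at ωB97M-V/def2-TZVP the order is kept in 63 of these, turned round in none and too close to call in 5; this pair is one of those counted.

Turning to a further pair of the class, what the gap is at M06-2X/def2-TZVP serves as the estimate at ωB97M-V/def2-TZVP, and eight of ten stay within 0.3 kcal/mol of that; against a gap's 0.2 kcal/mol, a barrier's own median move is 0.7 kcal/mol: twice as much or more; these numbers are on the change of level alone, not on how true either level is.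

For this pair the gap's move is 0.3 kcal/mol: within the 0.3 kcal/mol that covers eight cases of ten; the order of the two is too close to call at M06-2X/def2-TZVP and called at ωB97M-V/def2-TZVP, with the trimethylsiloxy member the lower.

How often such an estimate holds was counted on some computed cases of the class; for further cases it may hold less often.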